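`C=C/[CH:1]=[N+:9](/C)[CH2-:6].OC[C:8]#[CH:5]`

Two bonds have to be made, C1-C8 and C6-C5, and the drawing shows no bond broken outright: `C=C/[CH:1]=[N+:9](/C)[CH2-:6].OC[C:8]#[CH:5]>>C=C[C@H:1]1[N:9](C)[CH2:6][CH:5]=[C:8]1CO`. As drawn, from left to right, this step is a 1,3-dipolar cycloaddition of an azomethine ylide to an alkyne. The ylide `C=C/[CH:1]=[N+:9](/C)[CH2-:6]` has a carbon-nitrogen double bond, C1-N9, with a formal positive charge on N9 and a formal negative charge on the methylene carbon C6. N9 also bears a methyl group, and C1 bears one hydrogen and a vinyl group. The alkyne `OC[C:8]#[CH:5]` is an alcohol as well: its triple bond, C8-C5, ends at C5, which bears one hydrogen, and C8 bears a hydroxymethyl group. On the product side stands `C=C[C@H:1]1[N:9](C)[CH2:6][CH:5]=[C:8]1CO`, a five-membered ring of N9, C1, C8, C5 and C6, with no formal charge on any atom. In this ring C1-N9 drops to a single bond, and N9 is a neutral amine nitrogen. C8-C5 is drawn as a double bond, the only one in the ring. C1 now carries four different substituents, the ring nitrogen, the ring carbon C8, the vinyl group and a hydrogen, and it is a stereocentre, drawn in one configuration. Each reaction energy is taken between the separate, relaxed molecules of the two sides; both levels are run on one set of geometries, from B3LYP-D3(BJ)/def2-SVP; electronic energies in the gas phase are used throughout. From B3LYP-D3(BJ)/def2-SVP to B3LYP-D3(BJ)/def2-TZVP this step's reaction energy goes from -79.6 kcal/mol to -71.6 kcal/mol: the reaction energy shifts by +8.0 kcal/mol. In this class, with 482 steps counted, the median shift is +7.2 kcal/mol and eight of ten fall between +5.8 kcal/mol and +8.2 kcal/mol; this step, one of those counted, lies inside that span. Given a further step of the class, add 7.2 kcal/mol to its reaction energy at B3LYP-D3(BJ)/def2-SVP to estimate the one at B3LYP-D3(BJ)/def2-TZVP, give or take 1.4 kcal/mol (how far that span reaches from its median); what the margin covers is the shift's spread among the counted steps, not the error of either level. This step by the rule: -79.6 kcal/mol plus 7.2 kcal/mol comes to -72.4 kcal/mol, against -71.6 kcal/mol at B3LYP-D3(BJ)/def2-TZVP, 0.8 kcal/mol away, inside the margin. This step's reaction energy is better taken from ωB97M-V/def2-TZVP, which on the same geometries gives -83.9 kcal/mol.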